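The first thought on seeing `O=[C:9]1NN[C:2](=[CH2:1])[NH:7]1>>[H]/[N:7]=[C:2]1/NN[C:9](=O)[CH2:1]1` concerns the carbonyl carbon. The forecaster thought of an intramolecular acyl migration, with C9 leaving N7 and becoming attached to C1. As drawn, the reactant ring has five atoms: C9, N7, C2 and two nitrogens joined to each other. C1 stands outside this ring as a methylene end on C2. The product ring also has five atoms, with C1 in the ring and N7 outside it as a doubly bonded nitrogen on C2. C1-C9 forms and C9-N7 breaks, while C2-N7 rises to a double bond and C1-C2 drops to a single bond.

The forecaster pictured a bridged transition state in which C9 would span the two ends of the three-atom unit from C1 to N7. The forecaster judged that such a shift of an acyl group would be orbitally unfavourable. This small ring should offer no good alternative geometry. Distortion of the ring and loss of conjugation at C9 were expected to add to the cost of the crossing. The intramolecular nature of the step should keep the barrier within reach. The forecaster reasoned that C1-C9 and C9-N7 would both be long at the transition state and of comparable completion, since the migrating carbon should stand nearly equidistant from the two ends. It reasoned that C1-C9 would end longer than C9-N7 would begin, which should leave C1-C9 slightly the longer of the two at the transition state. Reactant and product were thought to be of similar stability, so the transition state should lie near the middle of the path.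

The energy of the crossing comes next. Barriers are counted from the minimum at the reactant end of the path; unless something else is named they are given in electronic energy, in the gas phase, at ωB97M-V/def2-TZVP//B3LYP-D3(BJ)/def2-SVP. The calculation gives a 93.9 kcal/mol barrier in electronic energy above the minimum at the reactant end of the path at ωB97M-V/def2-TZVP//B3LYP-D3(BJ)/def2-SVP in the gas phase. The blind forecast of 50.0 kcal/mol for the barrier in electronic energy above the minimum at the reactant end of the path at ωB97M-V/def2-TZVP//B3LYP-D3(BJ)/def2-SVP in the gas phase lies 43.9 kcal/mol under the calculated value. For the step as a whole, the computed value is a 1.5 kcal/mol reaction energy in electronic energy between the minima at the two ends of the path at ωB97M-V/def2-TZVP//B3LYP-D3(BJ)/def2-SVP in the gas phase.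

Now the geometry. The forming bond shows C1-C9 at 1.53 Å at the product end of the path and C1-C9 at 2.35 Å at the transition state. The forecast of 2.05 Å for C1-C9 is 0.30 Å shorter than the calculated value. The breaking bond shows C9-N7 at 1.39 Å at the reactant end of the path and C9-N7 at 2.23 Å at the transition state. The forecast of 1.95 Å for C9-N7 is 0.28 Å shorter than the calculated value.

How far has each bond come? By bond order is meant the Wiberg bond order in the IAO basis, by charge the IAO charge, at B3LYP-D3(BJ)/def2-SVP. The forming and breaking bonds carry a C1-C9 bond order of 0.21 at the transition state and a C9-N7 bond order of 0.22. The other two changing bonds carry a C2-N7 bond order of 1.34 and a C1-C2 bond order of 1.32. Among the charges, the nitrogen that leaves C9 has -0.32 e on N7 at the reactant end of the path and -0.55 e on N7 at the transition state. The carbonyl carbon has 0.49 e on C9 at the reactant end of the path and 0.52 e on C9 at the transition state. The path has a single stage, and at the transition state, C1-C9 is less advanced than C9-N7. C1-C9 has made 21% of its change in bond order at the transition state, and C9-N7 has made 81% of its change in bond order. By this measure the two bonds differ more in completion than the forecaster expected. On average the two forming and breaking bonds stand at 51% of their change in bond order. The blind forecast that the transition state would be central holds: the saddle point is central.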